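What does the step `[N-:9]=[N+:4]=[O:6].c1cc([C:7]#[CH:2])ccn1>>c1cc(-[c:7]2[n:9][n:4][o:6][cH:2]2)ccn1` make and break, and what stands on each of its sides?

As drawn, from left to right, this step is a 1,3-dipolar cycloaddition of nitrous oxide to an alkyne.

O6-C2 and N9-C7 are the two bonds to be made, and the drawing has no bond to be broken: every atom joined to a partner on the left keeps that partner on the right. The left side holds two separate molecules. One is nitrous oxide, `[N-:9]=[N+:4]=[O:6]`, an open chain of three atoms with N4 in the middle, N9 at one end and O6 at the other. N4 carries a formal positive charge, N9 carries a formal negative charge, and O6 carries none. The other is the alkyne `[CH:2]#[C:7]c1ccncc1`, whose triple bond joins C7 and C2. C7 bears a pyridine ring, attached through the ring carbon opposite the ring nitrogen, and C2 bears a hydrogen. The drawing pairs the nitrogen end of the chain with the carbon that bears the pyridine ring, and the oxygen end with the carbon that bears the hydrogen. The right side holds one molecule, `c1cc(-[c:7]2[cH:2][o:6][n:4][n:9]2)ccn1`, an oxadiazole carrying the pyridine ring. Its new ring has five atoms, in the order C7, N9, N4, O6, C2, and it is drawn with no formal charges.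

Both levels are run on one set of geometries, from B3LYP-D3(BJ)/def2-SVP; a reaction energy is the difference between the separate, relaxed molecules of the two sides; the comparison is of electronic energies in the gas phase. From M06-2X/def2-TZVP to ωB97M-V/def2-TZVP this step's reaction energy goes from -42.2 kcal/mol to -45.2 kcal/mol; the shift is -3.0 kcal/mol. Among the 56 steps counted for this class, the same change of level shifts the reaction energy by -3.4 kcal/mol in the median, by -3.9 kcal/mol to -3.1 kcal/mol in eight of ten; this step is among those counted and lies over that span. With a further step of this class in hand, take 3.4 kcal/mol off its reaction energy at M06-2X/def2-TZVP to estimate the one at ωB97M-V/def2-TZVP, with a margin of 0.5 kcal/mol, that span's farthest reach from its median; such a margin covers the move from one level to the other and says nothing of the error left at the second. For this step the rule yields -42.2 kcal/mol less 3.4 kcal/mol, that is -45.6 kcal/mol, where ωB97M-V/def2-TZVP gives -45.2 kcal/mol, 0.4 kcal/mol away, inside the margin; a step beyond the span's end nearer the median can still lie inside the margin, which is the span's longer side.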